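The question: by what course does the anion `C=CCO[CH-]c1ccc(C)cc1` turn into the alkoxide `C=CC[C@H]([O-])c1ccc(C)cc1`, and how high is the barrier on the way?

With labels, the reaction is `Cc1cc[c:9]([CH-:6][O:8][CH2:1][CH:7]=[CH2:4])cc1>>Cc1cc[c:9]([C@H:6]([CH2:4][CH:7]=[CH2:1])[O-:8])cc1`. In the reactant the formal negative charge stands on C6. That carbon carries one hydrogen and two groups: a para-methylphenyl ring, bound through C9, and the ether oxygen O8. O8 in turn carries an allyl group. Its methylene carbon C1 is bound to O8, C7 is the next carbon along the chain, and C4 is the terminal methylene of the double bond. In the product C6 still holds O8 and the ring, the negative charge stands on O8, and the allyl group hangs from C6 through C4, the carbon at the other end of the chain. Read off the drawings, the C4-C6 bond forms and the C1-O8 bond breaks. C7-C1 rises to a double bond, and C4-C7 drops to a single bond.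

What stays open can be put as questions. Where on the path does the transition state lie? How high is it? Do C4-C6 and C1-O8 change together or one after the other, and does an intermediate lie between the two changes?

Energies and bond orders come next, and their conventions belong here. The level is B3LYP-D3(BJ)/def2-SVP in the gas phase and the energies are given in electronic energy, unless something else is named; a barrier is counted from the minimum at the reactant end of the path. Also, bond orders are Wiberg bond orders in the IAO basis.

Two pairs of atoms carry the answer: C4 with C6, the pair of the new bond, and C1 with O8, the pair of the bond that breaks. The place to begin is the reactant end of the stretch in which the bonds change. 1% into the stretch of the path in which the bonds change, the electronic energy at B3LYP-D3(BJ)/def2-SVP in the gas phase stands at 1.0 kcal/mol above the minimum at the reactant end of the path; C4-C6 is 3.00 Å long (bond order 0.06), C1-O8 is 1.46 Å long (0.90).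

The saddle point is the next place to look at. The transition state comes at 16% of the stretch of the path in which the bonds change, and judged by how far the bond changes have come, the transition state is early. For its height, the calculation finds a barrier in electronic energy above the minimum at the reactant end of the path at B3LYP-D3(BJ)/def2-SVP in the gas phase that comes to 3.1 kcal/mol. Beside it stands a barrier in electronic energy above the minimum at the reactant end of the path at ωB97M-V/def2-TZVP//B3LYP-D3(BJ)/def2-SVP in the gas phase that comes to 8.1 kcal/mol.

Past the saddle point, the two pairs of atoms are looked at once more, on the way toward the product end. 75% into the stretch of the path in which the bonds change, the electronic energy at B3LYP-D3(BJ)/def2-SVP in the gas phase stands at 13.8 kcal/mol below the minimum at the reactant end of the path; C4-C6 is 2.24 Å long (bond order 0.35), C1-O8 is 2.87 Å long (0.08).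

The remaining questions concern the sequence. Do the two bonds change together, or one after the other? Along the path C1-O8 changes before C4-C6. The path also gives a place for each of them. C1-O8 is half changed at 20% of the stretch of the path in which the bonds change, and C4-C6 is half changed at 81% of that stretch. Does an intermediate lie between the two changes? The path runs in two stages through a single transition state, with no minimum between them.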